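How high is the barrier when this nitrile oxide adds across the alkene, and how far does that number differ from one setting to another?

Let us begin with the groups on the reacting atoms, reading them off the reaction as drawn: `CC(=O)[C:4]#[N+:8][O-:6].O=C/[CH:3]=[CH:9]/c1ccco1>>CC(=O)[C:4]1=[N:8][O:6][C@@H:3](C=O)[C@@H:9]1c1ccco1`. On the left stands acetyl nitrile oxide. Its chain runs from the acetyl group to C4, from C4 by a triple bond to N8, and from N8 to O6, with a formal positive charge on N8 and a formal negative charge on O6. C4 carries the acetyl group directly, and C4 and O6 are the two ends of the chain. The partner is an alkene with two different ends. C3 bears a formyl group, C9 bears a furan ring, and each of these two carbons keeps one hydrogen.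

Now trace the atoms to the right-hand side. C4 is joined to C9 and O6 is joined to C3, so the two ends of the chain have closed onto the two ends of the alkene. The new ring runs C4, N8, O6, C3, C9 and back to C4: five atoms, with the oxygen and the nitrogen side by side. O6 sits on the carbon with the formyl group, and the furan ring sits on C9, right next to C4. C3 and C9 are stereocentres in the product, and the formal charges on N8 and O6 are gone. The acetyl group, the formyl group and the furan ring come through unchanged.

That is the change as drawn. The height of the pass on the way to it is a question for the calculation.

No structure was relaxed in a solvent: each number there rests on single points at the gas-phase geometries and is set against the gas phase; energies are electronic, at B3LYP-D3(BJ)/def2-SVP, the barrier counted from the complex of the two partners; 0.5 kcal/mol or less counts as about the same. The calculation finds a barrier of 16.1 kcal/mol in the gas phase. At the saddle point, C4, N8, O6, C3 and C9 form a ring of five atoms. In acetonitrile the conductor-like model lowers the barrier by 0.1 kcal/mol and SMD raises it by 0.2 kcal/mol: both count as about the same as in the gas phase. In toluene the conductor-like model leaves the barrier unchanged to the tenth of a kcal/mol and SMD raises it by 0.8 kcal/mol: the first counts as about the same as in the gas phase. Between the two solvents in the conductor-like model the barrier differs by 0.1 kcal/mol, which counts as about the same. Charges are IAO charges. The labelled atoms are C4, N8 and O6 of the nitrile oxide chain and C3 and C9 of the alkene, and the bonds that change at them are C4-C9 and O6-C3, which form, C4-N8, which ends as a double bond, C9-C3, which drops to a single bond, and N8-O6, drawn as a single bond on both sides. Signs aside, the labelled atoms bear 0.24 e less charge at the transition state than at the reactant end of the path. In every 100 steps computed alike whose labelled atoms bear over 0.10 e less charge, signs aside, at the transition state, acetonitrile in the conductor-like model lowers the barrier in 30, raises it in 35 and leaves it about the same in 35: this step belongs to the 35 with about the same barrier; in SMD acetonitrile leaves this step's barrier about the same.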